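`CC(C)[C@H:5]([CH:3]=[CH2:7])[N+:2](C)(C)[O-:8]>>CC(C)/[CH:5]=[CH:3]/[CH2:7][O:8][N:2](C)C`

`CCC(=O)[C@H:5]([CH:3]=[CH2:7])[N+:2](C)(C)[O-:8]>>CCC(=O)/[CH:5]=[CH:3]/[CH2:7][O:8][N:2](C)C`

One class holds both reactions shown: taken from left to right as drawn, either one is a [2,3]-Meisenheimer rearrangement of an allylic amine oxide.

The propanoyl member has a propanoyl group on C5 where the isopropyl member has an isopropyl group: that is the single change between the two. On the left-hand side of each reaction stands the allylic amine oxide. N2 carries two methyl groups and O8, with a positive formal charge on N2 and a negative one on O8, and N2 is bonded to C5. C5 also holds C3, and C3 is doubly bonded to the terminal C7. On the right-hand side stands an uncharged open chain in which O8 links N2 to C7. The new bond on that side is C7-O8, and C5-N2 is gone. C3-C5 rises to a double bond and C7-C3 drops to a single bond. Formal charges are gone from N2 and O8. On the left-hand side the varied group sits directly on C5, an atom whose bonds change, and C5 is the carbon bonded to N2. On the right-hand side the group is still on C5, now one end of the double bond, and C7 stands two bonds from C5. In the propanoyl member, the group's carbonyl carbon is the atom joined to C5.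

What is compared throughout is the electronic reaction energy at B3LYP-D3(BJ)/def2-SVP; the four numbers rest on the structures optimised in the gas phase; a difference of 1.0 kcal/mol or less is too close to call; above that, the lower reaction energy is the more negative or less positive one; both reaction energies are defined alike: the difference between the reactant and the product, each at its lowest located minimum, with the left-hand side subtracted.

The isopropyl member's reaction energy in the gas phase amounts to -17.4 kcal/mol, the propanoyl member's to -17.9 kcal/mol; the two differ by 0.5 kcal/mol: too close to call.

In a conductor-like polarizable continuum model of toluene, -14.1 kcal/mol is computed as the reaction energy of the isopropyl member, -15.4 kcal/mol as that of the propanoyl member: the propanoyl member is lower in reaction energy by 1.3 kcal/mol.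

The difference, the propanoyl member's reaction energy less the isopropyl member's, is what a formal exchange would cost or give: the propanoyl member's reaction forwards together with the isopropyl member's backwards.

The step from the gas phase to the conductor-like model of toluene changes the reaction energy of the isopropyl member by +3.3 kcal/mol and that of the propanoyl member by +2.5 kcal/mol: the difference goes from -0.5 kcal/mol to -1.3 kcal/mol, a change of 0.8 kcal/mol.

For this class the count runs over 128 pairs, which draw on 81 reactions: this change of medium shifts a reaction energy by 3.6 kcal/mol and the difference within a pair by 0.4 kcal/mol, median sizes; in eight pairs out of ten the difference changes by at most 0.7 kcal/mol; a lower member can be named in the gas phase in 81 pairs: in the conductor-like model of toluene the same member is lower in 77, the other in none, and the call is too close in 4; this pair was itself counted for the class.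

If a further pair from the class is to be judged, estimate the difference in the conductor-like model of toluene by the one in the gas phase; eight times out of ten the two lie within 0.7 kcal/mol; in 77 of the 81 ranked pairs the lower member stays the same; single reaction energies are shifted at least twice as much, 3.6 kcal/mol against 0.4 kcal/mol in the median; agreement between the two settings is counted; the accuracy of the continuum model is a separate matter.

In this pair the difference changes by 0.8 kcal/mol, outside the rule's 0.7 kcal/mol; no ranking can be given in the gas phase; in the conductor-like model of toluene the propanoyl member is the lower.

How often such an estimate holds was counted on some computed cases of the class; for further cases it may hold less often.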